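Look at `CO/[C:2](=[N:3]\C)[N-:9][N+:8]#[C:5]c1ccccc1F>>CO[c:2]1[n:3](C)[c:5](-c2ccccc2F)[n:8][n:9]1` and ask which bonds have to be made and broken: is C5-N3 the one bond to make, and does any bond have to break? As drawn, from left to right, this step is a ring closure of an N-imidoyl nitrile imine to a 4H-1,2,4-triazole. Start with the reactant, `C/[N:3]=[C:2](/[N-:9][N+:8]#[C:5]c1ccccc1F)OC`, an open chain that runs N3, C2, N9, N8, C5. What does each of these atoms carry? C2 bears a methoxy group and is drawn double to N3, and N3 carries a methyl group. C2 is joined by a single bond to N9, which bears the formal negative charge. N8 bears the formal positive charge, with a single bond to N9 and a triple bond to C5. C5 carries a phenyl ring with a fluorine ortho to the attachment point. Which atoms stand at the two ends of the chain? They are N3 and C5, and C5-N3 forms between them; no bond is drawn as breaking. The product, `CO[c:2]1[n:9][n:8][c:5](-c2ccccc2F)[n:3]1C`, holds a new five-membered ring of two carbons and three nitrogens, and it has no formal charges. N3 is now bonded to C2, C5 and its methyl group. Written with localised double bonds, N9-C2 rises to a double bond, C2-N3 drops to a single bond, and C5-N8 changes from triple to double. On geometries from B3LYP-D3(BJ)/def2-SVP throughout: electronic energies in the gas phase, with barriers from the reactant at its lowest located minimum. From B3LYP-D3(BJ)/def2-SVP to B3LYP-D3(BJ)/def2-TZVP this step's barrier goes from 6.0 kcal/mol to 6.1 kcal/mol: by +0.1 kcal/mol. The median move among 65 steps of its class computed alike is -0.2 kcal/mol; eight of ten of those steps lie between -0.5 kcal/mol and +0.2 kcal/mol: this step lies inside that span. In the median the class hardly moves, by -0.2 kcal/mol: what matters is the allowance; take the barrier at B3LYP-D3(BJ)/def2-SVP of a next step computed alike and add the median of its class; the barrier at B3LYP-D3(BJ)/def2-TZVP should lie within 0.4 kcal/mol of that: it held in eight of ten or more of these steps. This step's own two misses: 0.1 kcal/mol with nothing added, 0.3 kcal/mol with the median added (5.8 kcal/mol against 6.1 kcal/mol); the second is within the allowance; here the barrier at B3LYP-D3(BJ)/def2-SVP taken as it is lies nearer than the sum. This step is itself among the 65 steps counted.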